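Which bonds have to be made and broken to get from the left side to the right side of `Fc1cccc([C:9]#[N+:3][N-:6][C:2](c2ccccc2)=[O:1])c1>>Fc1cccc(-[c:9]2[o:1][c:2](-c3ccccc3)[n:6][n:3]2)c1`?

The step drawn here, read from left to right, is a ring closure of an N-acyl nitrile imine to a 1,3,4-oxadiazole.

Read the two sides atom by atom and you find one bond to make, C9-O1, and none that breaks outright. Three further bonds between the labelled atoms change in order. Write the new ring with alternating single and double bonds, and C9-N3 is a triple bond on the left and a double bond on the right. In that same writing, N6-C2 rises to a double bond and C2-O1 drops to a single bond.

Now take the reactant on its own. It is an open chain of five reacting atoms: C9, N3, N6, C2 and O1, linked in that sequence. C9 carries a phenyl ring with a fluorine in the meta position, and a triple bond joins it to N3. N3 bears a formal positive charge, N6 bears a formal negative charge, and the two nitrogens are bonded to each other. A single bond joins N6 to C2, the carbon of a carbonyl group. C2 carries a plain phenyl ring, and its double bond goes to O1, the carbonyl oxygen. C9 and O1 are the two ends of the chain, and both belong to the same molecule.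

The product has a five-membered ring, closed by C9-O1, with O1 now bonded to both C9 and C2. N3 and N6 now carry no formal charge. C9 bears the fluorinated phenyl ring and C2 bears the plain one. No atom is lost or gained between the two sides.

Counted from the reactant at its lowest located minimum; in this class one molecule passes through the saddle point; all at B3LYP-D3(BJ)/def2-SVP, geometries and harmonic frequencies too, as an ideal gas at 298.15 K and 1 atm.

The Gibbs free energy of activation is the electronic barrier plus the changes in zero-point energy and thermal enthalpy, plus the entropy term, which is minus the temperature times the change in entropy.

The barrier goes from 6.5 kcal/mol in electronic energy to 7.3 kcal/mol in free energy: by +0.8 kcal/mol.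

By itself the entropy term is +1.8 kcal/mol: on one molecule's way to the saddle point, translation and nearly all rotation stay as they were.

Over 97 counted reactions of the class: a median of +0.8 kcal/mol, +0.4 kcal/mol to +1.4 kcal/mol for four in five; here it lies inside that range.

Among these reactions a correction of +0.8 kcal/mol brought the electronic barrier to the one in free energy, within a margin of 0.6 kcal/mol, in at least four cases in five.

6.5 kcal/mol plus 0.8 kcal/mol makes 7.3 kcal/mol; computed: 7.3 kcal/mol; the gap, 0.0 kcal/mol, lies inside the margin.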